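In `O=[N+]([O-])c1ccc(C[C:1]#[CH:2])cc1.Cl[B:8](Cl)[Cl:6]>>O=[N+]([O-])c1ccc(C/[C:1](=[CH:2]/[B:8](Cl)Cl)[Cl:6])cc1`, C2-B8 forms, C1-Cl6 forms and B8-Cl6 breaks. The step drawn here, read from left to right, is a haloboration of an alkyne, boron and the halogen adding to one side over four centres. Both new bonds reach the same alkyne: C2 takes the boron, and C1 takes the chlorine that B8 gives up.

What has to be known before anyone can name the height of the climb to this saddle point? Which kind of energy is meant, from which zero, by which level of theory, in which medium? Each of these has to be fixed before a height means anything. Start from one stated setting: the setting, unless another is named: electronic energy, ωB97M-V/def2-TZVP//B3LYP-D3(BJ)/def2-SVP, the gas phase, with a barrier measured from the separated molecules. There the calculation places the saddle point at a 13.4 kcal/mol barrier at ωB97M-V/def2-TZVP//B3LYP-D3(BJ)/def2-SVP in the gas phase, in electronic energy, above the separated molecules.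

That figure is bare electronic energy. What do the zero-point vibrations contribute? The computed value is a 13.7 kcal/mol barrier at ωB97M-V/def2-TZVP//B3LYP-D3(BJ)/def2-SVP in the gas phase, in electronic energy with zero-point energy, above the separated molecules. And in enthalpy? The saddle point then stands at a 13.3 kcal/mol barrier at ωB97M-V/def2-TZVP//B3LYP-D3(BJ)/def2-SVP in the gas phase, in enthalpy, above the separated molecules. Free energy is the next kind to examine, and the step has a 26.0 kcal/mol barrier at ωB97M-V/def2-TZVP//B3LYP-D3(BJ)/def2-SVP in the gas phase, in free energy (harmonic, 1 atm), above the separated molecules. The harmonic treatment of the low modes is itself a choice. Treated the other way, those modes give a 27.0 kcal/mol barrier at ωB97M-V/def2-TZVP//B3LYP-D3(BJ)/def2-SVP in the gas phase, in free energy (low modes after Grimme, 1 atm), above the separated molecules.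

One choice remains open. The standard state of a dissolved species is the fixed reference concentration at which its free energy is quoted. Moving to that reference leaves the harmonic treatment with a 24.1 kcal/mol barrier at ωB97M-V/def2-TZVP//B3LYP-D3(BJ)/def2-SVP in the gas phase, in free energy (harmonic, 1 M), above the separated molecules. The other treatment of the low modes then stands at a 25.1 kcal/mol barrier at ωB97M-V/def2-TZVP//B3LYP-D3(BJ)/def2-SVP in the gas phase, in free energy (low modes after Grimme, 1 M), above the separated molecules.

Does the height depend on the level of theory as well? Keeping the structures of the saddle point and of the minima on both sides as B3LYP-D3(BJ)/def2-SVP gave them, the barrier in electronic energy above the separated molecules in the gas phase is 8.6 kcal/mol at B3LYP-D3(BJ)/def2-SVP, 14.4 kcal/mol at M06-2X/6-311+G(d,p), 5.7 kcal/mol at PBE0-D3(BJ)/def2-SVP, 11.4 kcal/mol at ωB97X-D/def2-SVP and 13.4 kcal/mol at ωB97M-V/def2-TZVP. Take the shifts one by one, counted from the level that produced the geometries. In electronic energy in the gas phase, the change from B3LYP-D3(BJ)/def2-SVP to M06-2X/6-311+G(d,p)//B3LYP-D3(BJ)/def2-SVP raises the barrier, counted from the separated molecules, by 5.8 kcal/mol. Next, in electronic energy in the gas phase, the change from B3LYP-D3(BJ)/def2-SVP to PBE0-D3(BJ)/def2-SVP//B3LYP-D3(BJ)/def2-SVP lowers the barrier, counted from the separated molecules, by 2.9 kcal/mol. Then, in electronic energy in the gas phase, the change from B3LYP-D3(BJ)/def2-SVP to ωB97X-D/def2-SVP//B3LYP-D3(BJ)/def2-SVP raises the barrier, counted from the separated molecules, by 2.8 kcal/mol.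

The medium still has to be questioned, with two continuum models for each of two solvents. At B3LYP-D3(BJ)/def2-SVP, in electronic energy, a conductor-like polarizable continuum model of toluene in place of the gas phase lowers the barrier, counted from the separated molecules, by 3.1 kcal/mol. With the second model, at B3LYP-D3(BJ)/def2-SVP, in electronic energy, the SMD (solvation model based on density) continuum model of toluene in place of the gas phase lowers the barrier, counted from the separated molecules, by 2.8 kcal/mol. Turning to the other solvent, at B3LYP-D3(BJ)/def2-SVP, in electronic energy, a conductor-like polarizable continuum model of acetonitrile in place of the gas phase lowers the barrier, counted from the separated molecules, by 6.0 kcal/mol. Its second model completes the set: at B3LYP-D3(BJ)/def2-SVP, in electronic energy, the SMD (solvation model based on density) continuum model of acetonitrile in place of the gas phase lowers the barrier, counted from the separated molecules, by 6.7 kcal/mol.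

Where does the step lead? The path closes with a -16.2 kcal/mol reaction energy at B3LYP-D3(BJ)/def2-SVP in the gas phase, in electronic energy, between the minima at the two ends of the path. The step has a -14.6 kcal/mol reaction energy at ωB97M-V/def2-TZVP//B3LYP-D3(BJ)/def2-SVP in the gas phase, in electronic energy, between the minima at the two ends of the path.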